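In the reactant `CO[CH2:6][CH2:8][S@:2](C)=[O:7]`, C6 carries a methoxy group through its oxygen, along with H6 and one further hydrogen; C8 is a methylene carbon between C6 and S2, and S2 is the sulfur of a sulfinyl group, bonded to O7 and to a methyl group and drawn as a stereocentre. The reaction as drawn is `CO[CH2:6][CH2:8][S@:2](C)=[O:7]>>CO[CH:6]=[CH2:8].C[S:2][OH:7]`. The step drawn here, read from left to right, is a sulfoxide syn elimination. H6 passes from C6 to O7: the C6-H6 bond breaks and the H6-O7 bond forms. The C8-S2 bond breaks in the same step, and C6-C8 rises to a double bond. Two molecules result: methyl vinyl ether, `[CH2:8]=[CH:6]OC`, with the methoxy group on C6, and methanesulfenic acid, `C[S:2][OH:7]`, in which a single bond joins S2 and O7. The structures are the gas-phase ones throughout, and a solvent model is laid on them in single-point calculations; a barrier is counted from the reactant at its lowest located minimum; the barriers told here are electronic energies, all at B3LYP-D3(BJ)/def2-SVP. From the gas phase to a conductor-like polarizable continuum model of acetonitrile this step's barrier goes from 26.0 kcal/mol to 29.1 kcal/mol: the change of medium shifts the barrier by +3.1 kcal/mol. Looking at all 106 counted steps of this class, this change of medium moves the barrier by +2.0 kcal/mol in the median; +0.8 kcal/mol to +3.0 kcal/mol covers eight of ten steps; this step belongs to those counted and lies above that span. With a further step of the class in view, add 2.0 kcal/mol to its barrier in the gas phase to estimate the one in the conductor-like model of acetonitrile, plus or minus 1.2 kcal/mol, the span's greatest distance from the median; such a margin leaves the continuum model's own error aside; at 1.2 kcal/mol the margin is over half of the median's 2.0 kcal/mol: the rule says which way the barrier shifts rather than how far. For the step at hand, 26.0 kcal/mol plus 2.0 kcal/mol gives 28.0 kcal/mol, while the conductor-like model of acetonitrile gives 29.1 kcal/mol; the gap, 1.1 kcal/mol, lies inside the margin; the barrier in the gas phase, left as it is, lies 3.1 kcal/mol from the value computed in the conductor-like model of acetonitrile; a step past the span's end nearer the median may still be inside the margin, which goes by the longer side. On the same geometries the more reliable ωB97M-V/def2-TZVP gives this step a gas-phase barrier of 39.6 kcal/mol.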